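Which bonds have to be made and which broken between the labelled atoms of `c1ccc(-[c:7]2nc[cH:3][n:9][n:8]2)cc1.FC(F)C[C:5]#[CH:1]>>FC(F)C[c:5]1[c:7](-c2ccccc2)nc[cH:3][cH:1]1.[N:9]#[N:8]`?

The step drawn here, read from left to right, is a Diels-Alder reaction of a triazine or pyridazine with an alkyne in which dinitrogen leaves in the same kinetic step. From the saddle point the path followed at this level leads down to the aromatic ring and dinitrogen and passes the bicyclic adduct's geometry without stopping at a minimum.

What does each molecule bring to the reacting atoms? The triazine `c1ccc(-[c:7]2nc[cH:3][n:9][n:8]2)cc1` is a six-membered ring of three nitrogens and three carbons. C7 bears a phenyl group and is bonded to N8; N8 is bonded to N9, and N9 to C3. C3 bears a hydrogen. The third ring nitrogen stands between C7 and an unlabelled ring carbon, and that carbon is bonded to C3. The alkyne `[CH:1]#[C:5]CC(F)F` has a triple bond, C5-C1. C1 is the terminal carbon and bears a hydrogen. C5 bears a difluoroethyl group, attached through its methylene end.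

Which atoms are joined, and which part company? Two bonds form: C7-C5 joins the phenyl-bearing ring carbon to the substituted alkyne carbon, and C3-C1 joins the other ring carbon to the terminal alkyne carbon. Two bonds break, C7-N8 and N9-C3, and these release N8 and N9 as `[N:9]#[N:8]`, in which N8-N9 is a triple bond.

What is new in the product? `FC(F)C[c:5]1[cH:1][cH:3]cn[c:7]1-c1ccccc1` has a six-membered ring with one nitrogen, and C5 and C1 are ring atoms in it. C5-C1 is now a ring bond. C5 carries the difluoroethyl group, C7 the phenyl group, and C3 and C1 one hydrogen each.

The two barriers are taken from the separated molecules; one level serves throughout, B3LYP-D3(BJ)/def2-SVP in the gas phase, for geometries and harmonic frequencies too; in this class two molecules meet at the saddle point. At absolute zero the vibrations still hold energy, the zero-point energy; its change up to the saddle point corrects the electronic barrier. This step's correction, +0.6 kcal/mol, is the barrier with zero-point energy, 19.4 kcal/mol, less the electronic barrier, 18.8 kcal/mol. +0.8 kcal/mol is the median correction over 296 of the class's steps, and +0.5 kcal/mol to +1.1 kcal/mol holds four in five of them; the step told here lies inside that range. Once 0.8 kcal/mol was added, the electronic barrier came within the margin, 0.3 kcal/mol, of the barrier with zero-point energy in at least four of five counted steps; estimate a further step likewise. 18.8 kcal/mol plus 0.8 kcal/mol makes 19.6 kcal/mol; computed: 19.4 kcal/mol; the gap, 0.2 kcal/mol, lies inside the margin.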